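Which bonds have to be made and which broken in `C[C:2]#[N+:3][CH-:6]/[C:5](C)=[N:9]/c1cccc(Cl)c1>>C[c:2]1[n:3][cH:6][c:5](C)[n:9]1-c1cccc(Cl)c1`? C2-N9 is the one new bond, and the drawing shows no bond that breaks outright. Around it the bonding of the chain is redrawn: C5-N9 drops to a single bond, C6-C5 rises to a double bond, and C2-N3, drawn triple in the reactant, stands in the ring of the product. That ring has five members. As drawn, from left to right, this step is a ring closure of a C-imidoyl nitrile ylide to an imidazole.

What has to be known now? How high is the saddle point between these two structures, and what exactly does that height measure? Does the number stay put when the kind of energy changes, and from which minimum is it counted? Unless something else is named, an energy here is an electronic energy at ωB97M-V/def2-TZVP on geometries from B3LYP-D3(BJ)/def2-SVP in the gas phase, and a barrier is counted from the reactant at its lowest located minimum. On that convention the step has a 0.8 kcal/mol barrier in electronic energy above the reactant at its lowest located minimum at ωB97M-V/def2-TZVP//B3LYP-D3(BJ)/def2-SVP in the gas phase.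

A sceptic asks next what a bare electronic energy leaves out. The next kind of energy carries the zero-point term, and the step then shows a 0.6 kcal/mol barrier in electronic energy with zero-point energy above the reactant at its lowest located minimum at ωB97M-V/def2-TZVP//B3LYP-D3(BJ)/def2-SVP in the gas phase. Going from electronic energy to electronic energy with zero-point energy at B3LYP-D3(BJ)/def2-SVP in the gas phase moves the barrier, counted from the reactant at its lowest located minimum, by 0.2 kcal/mol, which counts as about the same. What does the enthalpy say? The calculation places a 0.1 kcal/mol barrier in enthalpy above the reactant at its lowest located minimum at ωB97M-V/def2-TZVP//B3LYP-D3(BJ)/def2-SVP in the gas phase on this step. Going from electronic energy to enthalpy at B3LYP-D3(BJ)/def2-SVP in the gas phase moves the barrier, counted from the reactant at its lowest located minimum, by 0.7 kcal/mol, which counts as about the same.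

Then comes the free energy. The free energy of activation is the difference in free energy between the saddle point and the reactant, the quantity on which a rate constant depends exponentially. The harmonic treatment yields a 1.9 kcal/mol barrier in free energy (harmonic, 1 atm) above the reactant at its lowest located minimum at ωB97M-V/def2-TZVP//B3LYP-D3(BJ)/def2-SVP in the gas phase. Going from electronic energy to free energy (harmonic, 1 atm) at B3LYP-D3(BJ)/def2-SVP in the gas phase raises the barrier, counted from the reactant at its lowest located minimum, by 1.1 kcal/mol. What becomes of that figure when the low modes are handled another way? The treatment after Grimme yields a 1.3 kcal/mol barrier in free energy (low modes after Grimme, 1 atm) above the reactant at its lowest located minimum at ωB97M-V/def2-TZVP//B3LYP-D3(BJ)/def2-SVP in the gas phase. Going from electronic energy to free energy (low modes after Grimme, 1 atm) at B3LYP-D3(BJ)/def2-SVP in the gas phase moves the barrier, counted from the reactant at its lowest located minimum, by 0.5 kcal/mol, which counts as about the same. And the standard state, the remaining setting to ask about? The harmonic route now comes to a 1.9 kcal/mol barrier in free energy (harmonic, 1 M) above the reactant at its lowest located minimum at ωB97M-V/def2-TZVP//B3LYP-D3(BJ)/def2-SVP in the gas phase. The Grimme route comes to a 1.3 kcal/mol barrier in free energy (low modes after Grimme, 1 M) above the reactant at its lowest located minimum at ωB97M-V/def2-TZVP//B3LYP-D3(BJ)/def2-SVP in the gas phase.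

From where is all this counted? The reactant is one molecule as drawn. The minimum at the reactant end of the path is a starting point of its own, and the computed path has a 0.8 kcal/mol barrier in electronic energy above the minimum at the reactant end of the path at ωB97M-V/def2-TZVP//B3LYP-D3(BJ)/def2-SVP in the gas phase.

Where does the step lead? The step has a reaction energy in electronic energy between the minima at the two ends of the path at ωB97M-V/def2-TZVP//B3LYP-D3(BJ)/def2-SVP in the gas phase that comes to -63.1 kcal/mol. The step also has a reaction energy in electronic energy between the minima at the two ends of the path at B3LYP-D3(BJ)/def2-SVP in the gas phase that comes to -56.0 kcal/mol.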